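Which bonds have to be made and broken, and between which labelled atoms, in `C=CC[N+:5](=[CH2:3])[O-:6].CO[C:9]#[C:2]C>>C=CC[N:5]1[CH2:3][C:2](C)=[C:9](OC)[O:6]1`? The step drawn here, read from left to right, is a 1,3-dipolar cycloaddition of a nitrone to an alkyne. Two bonds form, C3-C2 and O6-C9. No drawn bond breaks outright: C3-N5 drops to a single bond, and C2-C9, the triple bond of the alkyne, ends as a double bond. The nitrone `C=CC[N+:5](=[CH2:3])[O-:6]` has N5 at its centre with a formal positive charge; N5 bears a double bond to the methylene carbon C3, a single bond to O6, which holds the formal negative charge, and an allyl group. The alkyne `C[C:2]#[C:9]OC` has two different ends: C9 bears a methoxy group through its oxygen, and C2 bears a methyl group. New in the product `C=CC[N:5]1[CH2:3][C:2](C)=[C:9](OC)[O:6]1` is a five-membered ring with N5 and O6 side by side and no formal charge on either; C9 now bears both the methoxy group and the ring oxygen O6, and C3 is a ring methylene between N5 and C2. On geometries from B3LYP-D3(BJ)/def2-SVP throughout: electronic energies in the gas phase, with barriers from the complex of the two partners. This step's barrier reads 16.7 kcal/mol at B3LYP-D3(BJ)/def2-SVP and 19.1 kcal/mol at ωB97M-V/def2-TZVP, a move by +2.4 kcal/mol. The class's own record, 55 steps computed alike: a median move of +1.8 kcal/mol, eight of ten from +0.7 kcal/mol to +3.2 kcal/mol: this step lies inside that span. Take what B3LYP-D3(BJ)/def2-SVP gives for the barrier of a next step computed alike, add the class's median, and the result estimates the ωB97M-V/def2-TZVP barrier within an allowance of 1.4 kcal/mol: eight of ten or more of the counted steps lay inside. With no median added, this step's two barriers, 16.7 kcal/mol and 19.1 kcal/mol, are 2.4 kcal/mol apart; counting the median in, the sum is 18.5 kcal/mol, the distance 0.6 kcal/mol: within the allowance. This step belongs to the 55 steps counted.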